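The phenoxy member: `O=[C:4]1[CH:2]=[CH:3][C@H:9]1Oc1ccccc1>>O=[C:4]=[CH:2]/[CH:3]=[CH:9]\Oc1ccccc1`. The trimethylsiloxy member: `C[Si](C)(C)O[C@@H:9]1[CH:3]=[CH:2][C:4]1=O>>C[Si](C)(C)O/[CH:9]=[CH:3]\[CH:2]=[C:4]=O`. Read from left to right, both reactions drawn here are of one class: each is an electrocyclic ring opening of a cyclobutenone to a vinylketene.

What stays the same in both reactions is the ring and the way it opens. The reactant of the phenoxy member and that of the trimethylsiloxy member are each a four-membered carbocycle with a ketone carbonyl and one carbon-carbon double bond. C4 is the carbonyl carbon, C2 and C3 are the two alkene carbons, and C9 is the saturated ring carbon, bonded to C3 and C4 and carrying one hydrogen and an oxygen substituent. In each reaction C4-C9 breaks, and no new bond forms. C4-C2 rises to a double bond, C3-C9 rises to a double bond, and C2-C3 drops to a single bond. The one group that is changed is the substituent on C9: in the phenoxy member its oxygen carries a phenyl ring, and in the trimethylsiloxy member its oxygen carries a silicon with three methyl groups. This group sits directly on a reacting atom, the one that loses its bond to C4. Each product is an open-chain vinylketene, in which C4 is the central ketene carbon and C9 is the far end of the chain, with its oxygen and C2 drawn cis.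

No structure is optimised anew for the other kind of energy: geometries and harmonic frequencies are those of B3LYP-D3(BJ)/def2-SVP; all barriers here come from one level, B3LYP-D3(BJ)/def2-SVP, in the gas phase; gaps of 1.0 kcal/mol or less are left uncalled; the two barriers have the same kind of zero: the reactant at its lowest located minimum; the zero-point-corrected energy is the electronic energy plus the zero-point energy of the harmonic vibrations. In electronic energy, the phenoxy member has a barrier of 32.2 kcal/mol and the trimethylsiloxy member one of 34.1 kcal/mol; between the two lies a gap of 1.9 kcal/mol, the phenoxy member being the lower. The phenoxy member's barrier stands at 30.2 kcal/mol and the trimethylsiloxy member's at 32.1 kcal/mol in the zero-point-corrected energy; between the two lies a gap of 1.9 kcal/mol, the phenoxy member being the lower. The barriers move by -2.0 kcal/mol for the phenoxy member and by -2.0 kcal/mol for the trimethylsiloxy member between electronic energy and the zero-point-corrected energy; the gap, the trimethylsiloxy member's barrier less the phenoxy member's, stays at +1.9 kcal/mol: unchanged to the tenth. Over 350 counted pairs, made of 307 reactions of this class, a single barrier moves by a median of 1.7 kcal/mol, the gap of a pair by a median of 0.1 kcal/mol, signs left aside; eight of ten gaps stay within 0.2 kcal/mol; 237 of the pairs have a gap that is called in electronic energy: in the zero-point-corrected energy the order is kept in 230 of these, turned round in none and too close to call in 7; this pair is one of those counted. For a further pair of this class, the gap in the zero-point-corrected energy is usually found within 0.2 kcal/mol of the gap in electronic energy; against a gap's 0.1 kcal/mol, a barrier's own median move is 1.7 kcal/mol: twice as much or more; these numbers are on the change of the kind of energy alone, not on how true the harmonic treatment is. This pair's gap moves by 0.0 kcal/mol, within the allowance of 0.2 kcal/mol; the pair's order holds: the phenoxy member has the lower barrier in electronic energy and in the zero-point-corrected energy.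

How often such an estimate holds was counted on some computed cases of the class; for further cases it may hold less often.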